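On the board: `COc1cc[n:8]cc1.C=C[CH2:1][Cl:7]>>C=C[CH2:1][n+:8]1ccc(OC)cc1.[Cl-:7]`. N8 is the ring nitrogen, with no group on it as drawn, and the ring carbon opposite it carries the methoxy group. C1 is a methylene carbon with Cl7 on it and the vinyl group next to it. Two things change: N8-C1 forms and C1-Cl7 breaks, which leaves a formal positive charge on N8 and a chloride ion beside the new cation. As drawn, from left to right, this step is a Menshutkin-type alkylation of an azine at nitrogen by an alkyl halide.

How high is this step? When somebody quotes the barrier, which number is it, and how far apart do the numbers for one and the same saddle point lie? We need a zero and a convention before we write anything down. Energies are given in electronic energy at ωB97M-V/def2-TZVP//B3LYP-D3(BJ)/ma-def2-SVP (with p functions on hydrogen) in a conductor-like polarizable continuum model of acetonitrile, unless something else is named, and a barrier is counted from the separated molecules; the geometries were optimised in that medium too. On that footing the calculation finds a barrier of 16.5 kcal/mol in electronic energy above the separated molecules at ωB97M-V/def2-TZVP//B3LYP-D3(BJ)/ma-def2-SVP (with p functions on hydrogen) in a conductor-like polarizable continuum model of acetonitrile.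

That is the bare electronic figure, and we now walk along the kinds of energy, one at a time, keeping the same saddle point. Zero-point energy comes in next, with a barrier of 16.6 kcal/mol in electronic energy with zero-point energy above the separated molecules at ωB97M-V/def2-TZVP//B3LYP-D3(BJ)/ma-def2-SVP (with p functions on hydrogen) in a conductor-like polarizable continuum model of acetonitrile. The enthalpy of activation is the difference in enthalpy between the transition state and the separated reactants. For this step we write a barrier of 17.0 kcal/mol in enthalpy above the separated molecules at ωB97M-V/def2-TZVP//B3LYP-D3(BJ)/ma-def2-SVP (with p functions on hydrogen) in a conductor-like polarizable continuum model of acetonitrile. Free energy is the next column on the board, and there we have a barrier of 27.1 kcal/mol in free energy (harmonic, 1 atm) above the separated molecules at ωB97M-V/def2-TZVP//B3LYP-D3(BJ)/ma-def2-SVP (with p functions on hydrogen) in a conductor-like polarizable continuum model of acetonitrile. The low modes get their own treatment in a barrier of 28.6 kcal/mol in free energy (low modes after Grimme, 1 atm) above the separated molecules at ωB97M-V/def2-TZVP//B3LYP-D3(BJ)/ma-def2-SVP (with p functions on hydrogen) in a conductor-like polarizable continuum model of acetonitrile. The standard state is the last thing to vary, and it brings a barrier of 25.2 kcal/mol in free energy (harmonic, 1 M) above the separated molecules at ωB97M-V/def2-TZVP//B3LYP-D3(BJ)/ma-def2-SVP (with p functions on hydrogen) in a conductor-like polarizable continuum model of acetonitrile. With the low-mode treatment it brings a barrier of 26.7 kcal/mol in free energy (low modes after Grimme, 1 M) above the separated molecules at ωB97M-V/def2-TZVP//B3LYP-D3(BJ)/ma-def2-SVP (with p functions on hydrogen) in a conductor-like polarizable continuum model of acetonitrile.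

Now we keep those same geometries and vary only the level. On the geometries optimised at B3LYP-D3(BJ)/ma-def2-SVP (with p functions on hydrogen), the saddle point's and those of the minima on both sides, the barrier in electronic energy above the separated molecules in a conductor-like polarizable continuum model of acetonitrile comes to 7.7 kcal/mol at B3LYP-D3(BJ)/ma-def2-SVP (with p functions on hydrogen), 10.5 kcal/mol at B3LYP-D3(BJ)/def2-TZVP, 17.6 kcal/mol at M06-2X/def2-TZVP, 14.4 kcal/mol at PBE0-D3(BJ)/def2-TZVP and 16.5 kcal/mol at ωB97M-V/def2-TZVP.

Then the surroundings, on the same structures, in three versions. First, going from the gas phase to a conductor-like polarizable continuum model of dichloromethane at B3LYP-D3(BJ)/ma-def2-SVP (with p functions on hydrogen), both on the geometries optimised in a conductor-like polarizable continuum model of acetonitrile, in electronic energy, lowers the barrier, counted from the separated molecules, by 5.9 kcal/mol. Second, going from the gas phase to a conductor-like polarizable continuum model of acetonitrile at B3LYP-D3(BJ)/ma-def2-SVP (with p functions on hydrogen), both on the geometries optimised in a conductor-like polarizable continuum model of acetonitrile, in electronic energy, lowers the barrier, counted from the separated molecules, by 6.7 kcal/mol. Third, going from the gas phase to a conductor-like polarizable continuum model of water at B3LYP-D3(BJ)/ma-def2-SVP (with p functions on hydrogen), both on the geometries optimised in a conductor-like polarizable continuum model of acetonitrile, in electronic energy, lowers the barrier, counted from the separated molecules, by 6.9 kcal/mol.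

Where does the step lead? The step has a -26.3 kcal/mol reaction energy in electronic energy between the minima at the two ends of the path at B3LYP-D3(BJ)/ma-def2-SVP (with p functions on hydrogen) in a conductor-like polarizable continuum model of acetonitrile. The path shows a -18.7 kcal/mol reaction energy in electronic energy between the minima at the two ends of the path at ωB97M-V/def2-TZVP//B3LYP-D3(BJ)/ma-def2-SVP (with p functions on hydrogen) in a conductor-like polarizable continuum model of acetonitrile.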